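`CO[C:8]1=[N:3][C@H:7](C[Si](C)(C)C)[CH2:2]1`

Read the groups off first. C8 carries the methoxy group through its oxygen and is double-bonded to N3 in the ring. N3 has no substituent. C7, the next ring atom along from N3, holds one hydrogen and a trimethylsilylmethyl group: a methylene joined to C7 on one side and, on the other, to a silicon bearing three methyl groups. The silicon is therefore one atom removed from C7, never directly on it. C2 is a plain ring methylene with two hydrogens, lying between C7 and C8.

The whole reactant is `COC1=N[C@H](C[Si](C)(C)C)C1`, a four-membered ring of one nitrogen and three carbons with one double bond inside it. The ring carbon with the silylmethyl group is a stereocentre as drawn.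

Labelled reaction, for keeping track of the atoms: `CO[C:8]1=[N:3][C@H:7](C[Si](C)(C)C)[CH2:2]1>>CO[C:8](/[N:3]=[CH:7]\C[Si](C)(C)C)=[CH2:2]`.

The ring opens at the bond opposite the ring double bond: C2-C7 breaks. In the same step, C2-C8 rises to a double bond, N3-C7 rises to a double bond, and C8-N3 drops to a single bond.

The product is `[CH2:2]=[C:8](/[N:3]=[CH:7]\C[Si](C)(C)C)OC`, an open chain with no ring left. C2 is now a terminal methylene. The methoxy group stays on C8, which also keeps its links to C2 and N3. N3 bridges C8 and C7, still with no substituent. C7 keeps its one hydrogen and the intact trimethylsilylmethyl group, and it is no longer a stereocentre. As drawn, C8 and the silylmethyl group stand on the same side of the new carbon-nitrogen double bond.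

A card of this reaction's class is counted over 35 reactions that we have computed ourselves, each with a path that joins its two ends; each is, as drawn, a four-electron ring opening of a 1-azetine; all of them are computed here along the path that forms the new stereogenic double bond in the (Z) form, start from a 2-methoxy-1-azetine with a group at position 4, a 2-phenyl-1-azetine with a group at position 4, a 4-methyl-1-azetine with a group at position 2 or a 1-azetine with a group at position 3, and have 11 to 15 non-hydrogen atoms in all. Energies are electronic energies at ωB97M-V/def2-TZVP//B3LYP-D3(BJ)/def2-SVP in the gas phase; a barrier counts from the minimum at the reactant end of the path. On the card the middle eight tenths of the barriers run from 37.4 kcal/mol to 43.8 kcal/mol, around a median of 41.9 kcal/mol. How far such an estimate carries, the members show: left out in turn and given the median of the others, they are missed by 1.8 kcal/mol on the mean; for 69% of them the estimate lies within two kcal/mol. The card's estimate for this reaction, made without it, comes to 41.8 kcal/mol. The calculation gives a barrier of 43.8 kcal/mol. This barrier lies at the upper edge of the span in which eight of ten of the card's barriers lie. The estimate is 2.0 kcal/mol too low; this miss is about as large as the card's mean error, 1.8 kcal/mol. At the saddle point, C2-C7 measures 2.15 Å to 2.23 Å in eight of ten of the card's reactions, 2.16 Å by the card's estimate and 2.24 Å in the calculation. The saddle point is central, judged by how far the bond changes have come.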